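A: Here is our structure: `c1([C@H]2[CH2:5][N:2]([C:4]([NH:6][O:7]C)=[O:3])[CH2:1]C[C@@H]2C(N(Cc2cc(C(F)(F)F)cc(C(F)(F)F)c2)C)=O)ccc(F)cc1C`. Begin at the methyl end, on the benzene ring carrying a methyl group and a fluorine. That ring hangs from a carbon of a piperidine.

B: The neighbouring ring carbon bears an amide, whose nitrogen holds a methyl group and a benzyl group with trifluoromethyl substituents on its ring. Going on round the piperidine we pass a methylene, then C1, then N2, then C5, which joins back to the carbon bearing the first aromatic ring.

A: We have reached the moving part. N2 carries C4, C4 carries O3 by a double bond and also N6, N6 holds a hydrogen and O7, and O7 ends in a methyl group.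

B: The motion is a rotation about the carbon-nitrogen bond of a urea. The axis is C4-N2, with C1 and C5 on the ring end and O3 and N6 on the other. No bond forms or breaks, and start and end are drawn alike.

A: The source of the energies and geometries is the neural network potential OrbMol v2. Which ring carbon faces O3 along the way?

B: C1 and C5 trade places: C1 is on the side of O3 at the outset, C5 at the finish. The torsion angle O3-C4-N2-C1 reads 58° at the top, against about 0° at the outset and about 170° at the finish. The dihedral angle O3-C4-N2-C5 is about 170° at the outset, -64° at the top and about 0° at the finish. At the top both groups on N2 lean toward O3, one on each face of the carbonyl plane.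

A: Does N2 stay in a single plane with its neighbours?

B: At the top the total of the bond angles around N2 comes to about 330°; it is 360° at the outset and 360° at the finish.

A: What happens to the bonds at C4?

B: At the top C4-N2 measures 1.43 Å; it is 1.37 Å at the outset and 1.36 Å at the finish. C4-N6 moves from 1.41 Å through 1.36 Å at the top to 1.41 Å. C4-O3 is 1.21 Å at all three points.

A: And how far does N6 turn out of line?

B: At the top the twist about N6-C4 (zero when flat) comes to about 15°; it is about 20° at the outset and about 20° at the finish.

A: What does the turn cost?

B: Barriers count from the starting minimum, in gas-phase electronic energy. The molecule makes a climb of 8.7 kcal/mol to the saddle point. The path was followed from a single initial conformer. From the other end it faces a barrier of 7.6 kcal/mol for the way back. The second minimum sits 1.1 kcal/mol above the first. The potential approximates ωB97M-V/def2-TZVPD.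

A: Is there another route for this turn?

B: Just one of the two ways over the top was computed.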